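Which of the two new carbon-carbon bonds has come further by the time these two molecules reach the transition state? Begin with the reaction as drawn: `CC(=O)O/[CH:8]=[CH:3]/[CH:1]=[CH2:4].CO/[CH:6]=[CH:9]/C#N>>CO[C@H:6]1[C@@H:8](OC(C)=O)[CH:3]=[CH:1][CH2:4][C@@H:9]1C#N`. As drawn, from left to right, this step is a Diels-Alder reaction. Partner A is `[CH2:4]=[CH:1]/[CH:3]=[CH:8]/OC(C)=O`, which bears C1, C3, C4 and C8, and partner B is `CO/[CH:6]=[CH:9]/C#N`, which bears C6 and C9.

Now read the drawing. C4 is the methylene end of partner A, and C8, at its other end, carries the oxygen of the acetate group. On partner B, C6 carries the methoxy group and C9 carries the cyano group. Two bonds form: C4-C9 and C8-C6. C1-C3 rises to a double bond. C4-C1, C3-C8 and C9-C6 each drop to a single bond. The product is a six-membered ring with one double bond, and three neighbouring ring carbons carry the acetate, methoxy and cyano groups.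

That leaves several questions open for the bench chemist. Which partner gives electrons to the other? How far has each new bond come at the saddle point? How high is the barrier, and where does the step end?

Start with the electrons. The gap from the HOMO of partner A to the LUMO of partner B at B3LYP-D3(BJ)/def2-SVP, 5.3 eV, is smaller than the gap from the HOMO of partner B to the LUMO of partner A at B3LYP-D3(BJ)/def2-SVP, 5.9 eV. Charges and bond orders need a definition here: the charges are IAO charges and the bond orders are of Wiberg's kind, in the IAO basis, at B3LYP-D3(BJ)/def2-SVP. Partner A has given up 0.05 e of charge at the transition state, and partner B has taken up 0.05 e of charge at the transition state.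

Next, the transition state itself. It is exo with respect to the cyano group, and its reacting atoms form a ring of six atoms. The optimised structure has lengths of 2.22 Å for C4-C9 and 2.18 Å for C8-C6 at the transition state. For comparison, the finished ring has a C4-C9 distance of 1.55 Å at the product end of the path and a C8-C6 distance of 1.57 Å.

Distances alone leave the opening question open, so turn to the bond orders. The bond order of C4-C9 at the transition state, 0.38, and that of C8-C6, 0.38, are about the same. That answers it: at the transition state, C8-C6 and C4-C9 are about equally far along. The two forming bonds have made 40% of their change in bond order on average at the transition state. Along the chain of partner A, the transition state has C1-C3 with a bond order of 1.42, C4-C1 with a bond order of 1.47 and C3-C8 with a bond order of 1.40. On partner B it has C9-C6 with a bond order of 1.32.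

Where does this point lie on the path? The saddle point is early, and the path runs in one stage.

Now for the energy. Unless something else is named, barriers are counted from the separated molecules and given in electronic energy, in the gas phase, at ωB97M-V/def2-TZVP//B3LYP-D3(BJ)/def2-SVP. The calculation gives a barrier that comes to 26.1 kcal/mol in electronic energy above the separated molecules at ωB97M-V/def2-TZVP//B3LYP-D3(BJ)/def2-SVP in the gas phase. The step ends with a -41.6 kcal/mol reaction energy in electronic energy between the separate, relaxed molecules of the two sides at ωB97M-V/def2-TZVP//B3LYP-D3(BJ)/def2-SVP in the gas phase.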